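Start with the groups in `COC(=O)[C:1]1=[C:4](C2CC2)[CH2:7][S:6](=O)(=O)[CH2:9]1>>COC(=O)[C:1]([C:4](C1CC1)=[CH2:7])=[CH2:9].O=[S:6]=O`: a methyl ester group sits on C1, joined through its carbonyl carbon, and a cyclopropyl ring sits on C4, joined through one of its three carbons. C1 and C4 are the two ends of the ring double bond, and neither carries a hydrogen. Next door, C9 is bonded to C1 and C7 to C4; both are methylene carbons, each with two hydrogens. Both of them are also bonded to S6, which carries two oxygens, a sulfone sulfur. The reactant is a five-membered ring with sulfur as its one non-carbon member, and the ester and the cyclopropyl ring are its only substituents on carbon.

In the reaction, C7-S6 breaks and C9-S6 breaks, and S6 leaves with its two oxygens as sulfur dioxide, the second product. C7-C4 rises to a double bond, C1-C9 rises to a double bond, and C4-C1 drops to a single bond. The organic product is an open-chain diene with C7 and C9 as its methylene ends.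

As drawn, this reaction is a cheletropic loss of sulfur dioxide from a 3-sulfolene to a diene; a card (the numbers of one class's reactions, counted together) of that class is counted over 32 such reactions that we have computed ourselves; all of them start from a 3,4-disubstituted 3-sulfolene with a methoxy, methoxycarbonyl, phenyl or trifluoromethyl group on a double-bond carbon of the ring; they have 14 to 20 non-hydrogen atoms in all. The card's reactions differ from one another in the group on the other double-bond carbon. At ωB97M-V/def2-TZVP//B3LYP-D3(BJ)/def2-SVP in the gas phase, all energies are electronic; a barrier counts from the minimum at the reactant end of the path. The card's barriers: median 33.7 kcal/mol; eight in ten from 33.2 kcal/mol to 35.6 kcal/mol. How far the median of the others carries as an estimate, the members show: left out in turn and given it, they are missed by 1.3 kcal/mol on the mean; for 81% of them it lies within two kcal/mol. This reaction's own estimate, made without it, is 33.6 kcal/mol. 37.7 kcal/mol is the barrier from this reaction's own calculation. Among the card's barriers this one lies over the upper end of the span that holds eight of ten. By 4.1 kcal/mol the estimate is too low: a miss larger than the card's mean error, 1.3 kcal/mol. The card tells the two breaking bonds by their length: in each of its reactions the shorter one and the longer one; at the saddle point, the shorter breaking bond (C7-S6 here): between 2.09 Å and 2.30 Å in eight of ten of the card's reactions, 2.23 Å by the card's estimate, 2.16 Å in the calculation; the longer breaking bond (C9-S6 here): between 2.35 Å and 2.45 Å in eight of ten of the card's reactions, 2.40 Å by the card's estimate, 2.50 Å in the calculation.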